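Notes on this one, groups at the reacting atoms straight from the drawing: in `O=[C:1]=[CH:9]/[CH:4]=[CH:3]\[CH:6]=[CH:7]/c1ccccn1>>O=[C:1]1[CH:9]=[CH:4][CH:3]=[CH:6][C@H:7]1c1ccccn1`, C1 is the ketene carbon, double-bonded to oxygen and to C9, and C7 is an alkene carbon with one hydrogen and a pyridine ring, attached through the ring carbon next to the nitrogen. As drawn, from left to right, this step is a six-electron ring closure of a dienylketene to a cyclohexa-2,4-dienone. The left side is an open chain, with the ketene at one end, the pyridine ring at the other, and the alkene bonds C4-C3 and C6-C7 in between. C9 and C6 stand on the same side of C4-C3, and C3 and the pyridine ring stand on the same side of C6-C7. The right side is a cyclic ketone. Its new ring has six members, all carbon. The one new bond is C1-C7, and no bonded pair of atoms comes apart. C1-C9 drops to a single bond, C9-C4 rises to a double bond, C4-C3 drops to a single bond, C3-C6 rises to a double bond, and C6-C7 drops to a single bond. C1 is now the ring carbonyl carbon, flanked by C9 and C7. C7 is now a saturated ring carbon bearing the hydrogen and the pyridine ring, and it is a stereocentre, drawn as a single configuration. All energies are electronic energies in the gas phase; by reaction energy is meant the difference between the reactant and the product, each at its lowest located minimum; one set of geometries, optimised at B3LYP-D3(BJ)/def2-SVP, serves both levels. This step's reaction energy is -18.9 kcal/mol at B3LYP-D3(BJ)/def2-SVP and -15.9 kcal/mol at B3LYP-D3(BJ)/def2-TZVP: the reaction energy shifts by +3.0 kcal/mol. For this class (127 counted steps), the shift has a median of +3.3 kcal/mol, eight of ten from +2.5 kcal/mol to +4.2 kcal/mol; this step is among those counted and lies inside that span. For a further step in this class, add 3.3 kcal/mol to its reaction energy at B3LYP-D3(BJ)/def2-SVP to estimate the one at B3LYP-D3(BJ)/def2-TZVP, usually to within 0.9 kcal/mol, as far as that span reaches from the median; what the margin covers is the shift's spread among the counted steps, not the error of either level. This step by the rule: -18.9 kcal/mol plus 3.3 kcal/mol comes to -15.6 kcal/mol, where B3LYP-D3(BJ)/def2-TZVP gives -15.9 kcal/mol; the difference, 0.3 kcal/mol, is inside the margin.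

How often such an estimate holds was counted on some computed cases of the class; for further cases it may hold less often.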